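`C=C[C:1]#[N+:4][O-:5].CC(C)(C)[C:6]#[CH:7]>>C=C[c:1]1[n:4][o:5][c:6](C(C)(C)C)[cH:7]1`

`[CH:1]#[N+:4][O-:5].CC(C)(C)[C:6]#[CH:7]>>CC(C)(C)[c:6]1[o:5][n:4][cH:1][cH:7]1`

As drawn, from left to right, either reaction is a 1,3-dipolar cycloaddition of a nitrile oxide to an alkyne.

Common to both reactions are the alkyne and the way it is joined to its partner. The alkyne, one and the same molecule in the vinyl member and in the hydrogen member, has a triple bond between C6 and C7: C6 carries a tert-butyl group and C7 carries one hydrogen atom. Its partner in each case is a nitrile oxide, a chain of C1, N4 and O5 with a triple bond C1-N4, a formal positive charge on N4 and a formal negative charge on O5. In both members two bonds form, C1-C7 and O5-C6, and no bond breaks in the drawing. C1-N4 and C7-C6, triple bonds in the reactants, remain as bonds of the new ring, and the formal charges are gone. The one group that is changed sits on C1, an atom of the new bond C1-C7: the vinyl member has a vinyl group there, attached through its inner carbon, and the hydrogen member has a hydrogen atom. The carbon-carbon double bond of the vinyl group stands outside the ring. The products are isoxazoles, rings of the five atoms C1, N4, O5, C6 and C7 with the tert-butyl group on C6; C1 bears the vinyl group in the product of the vinyl member and a hydrogen atom in that of the hydrogen member.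

Two barriers that lie 1.0 kcal/mol or less apart count as too close to call; all barriers here are electronic energies from one level, B3LYP-D3(BJ)/def2-SVP; a barrier means, for both members, the height above the separated molecules; both media use one set of geometries, optimised in the gas phase. The barriers in the gas phase are 9.0 kcal/mol for the vinyl member and 10.1 kcal/mol for the hydrogen member, a gap of 1.1 kcal/mol with the vinyl member as the lower. For the vinyl member the barrier in a conductor-like polarizable continuum model of acetonitrile is 11.1 kcal/mol, for the hydrogen member it is 12.3 kcal/mol: the two lie 1.2 kcal/mol apart, and the vinyl member has the lower barrier. From the gas phase to the conductor-like model of acetonitrile the vinyl member's barrier moves by +2.1 kcal/mol and the hydrogen member's by +2.2 kcal/mol; the gap between the two, counted as the hydrogen member's barrier less the vinyl member's, changes from +1.1 kcal/mol to +1.2 kcal/mol, by 0.1 kcal/mol. Taking the counted pairs of the class together, 182 pairs of 139 reactions, barriers move by 2.0 kcal/mol in the median, gaps by 0.3 kcal/mol, each taken without its sign; in eight of ten pairs the gap moves by 0.9 kcal/mol at most; where the gap is called in the gas phase, in 99 pairs, the order holds in the conductor-like model of acetonitrile in 86, turns in none and is too close to call in 13; this pair is one of those counted. When a further pair of the class is taken up, the gap in the gas phase carries over to the conductor-like model of acetonitrile as it is, within 0.9 kcal/mol in eight cases of ten; against a gap's 0.3 kcal/mol, a barrier's own median move is 2.0 kcal/mol: twice as much or more; these numbers are on the change of medium alone, not on how true the continuum model is. This pair's own move of the gap, 0.1 kcal/mol, lies within the 0.9 kcal/mol that covers eight cases of ten; and the order stands: the lower barrier is the vinyl member's in the gas phase and in the conductor-like model of acetonitrile.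

How often such an estimate holds was counted on some computed cases of the class; for further cases it may hold less often.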